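Which bonds have to be made, and which broken, between the labelled atoms of `Br[C:5]#[N+:2][O-:8].COC(=O)[C:3]#[C:6]C(C)(C)C>>COC(=O)[c:3]1[o:8][n:2][c:5](Br)[c:6]1C(C)(C)C`?

The step drawn here, read from left to right, is a 1,3-dipolar cycloaddition of a nitrile oxide to an alkyne.

Two bonds have to be made, C5-C6 and O8-C3, and no bond has to break. The molecule on the left is bromonitrile oxide. Its carbon C5 carries the bromine and is drawn with a triple bond to N2, which bears a formal positive charge. N2 has a single bond to O8, which bears a formal negative charge. The partner is an alkyne, with C3 and C6 joined by a triple bond and no hydrogen on either carbon. C3 carries a methyl ester group through the carbonyl carbon of the ester, and C6 carries a tert-butyl group. The ring of the product has five atoms, in the order C3, O8, N2, C5, C6, and it bears no formal charge. In a drawing of that ring with alternating bonds, C5-N2 is double where the nitrile oxide has it triple, and C6-C3 is double where the alkyne has it triple.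

A solvent model enters by single points alone, on the geometries optimised in the gas phase; the barriers told here are electronic energies, all at B3LYP-D3(BJ)/def2-SVP; each barrier stands above the separated molecules. The barrier of this step is 9.2 kcal/mol in the gas phase, 11.2 kcal/mol in a conductor-like polarizable continuum model of acetonitrile; the shift with the change of medium is +2.0 kcal/mol. Among the steps counted for the class, 285 in all, the same change of medium shifts the barrier by +2.0 kcal/mol in the median, and by +1.1 kcal/mol to +2.9 kcal/mol in eight of ten; this step is one of the counted; it lies within that span. Turning to a further step of this class, its barrier in the gas phase plus 2.0 kcal/mol stands for the one in the conductor-like model of acetonitrile; the margin that goes with the estimate is 0.9 kcal/mol, the farthest that the span runs from its median; the margin tells how well the one medium's barrier can stand in for the other's, nothing on the continuum model's accuracy. For the step at hand, 9.2 kcal/mol plus 2.0 kcal/mol gives 11.2 kcal/mol, the very value computed in the conductor-like model of acetonitrile, to the tenth; with nothing added the gap would be 2.0 kcal/mol.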